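Let us start with what the forecaster has in front of it, and what it lacks. It has the drawn structures, the list of bonds that change, the level and the medium. It has no energy, no length and no bond order from the calculation. We put the reaction on the board: `O=C1C[NH:4][CH2:2][NH:9][C:5]1=O>>[NH:9]=[CH2:2].O=C1C[NH:4][C:5]1=O`.

We read the drawing ourselves. The reactant `O=C1C[NH:4][CH2:2][NH:9][C:5]1=O` is a six-membered ring with two neighbouring carbonyl groups and two ring nitrogens joined through the methylene carbon C2. N9-C5 breaks and C2-N4 breaks. N4-C5 forms, and that leaves the four-membered ring `O=C1C[NH:4][C:5]1=O`. The atoms C2 and N9 leave as `[NH:9]=[CH2:2]`, where C2-N9 rises to a double bond. At the saddle point the reacting atoms N4, C2, N9 and C5 form a ring of four atoms.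

Now the forecaster's argument. The forecaster reasoned that the small product ring with its two adjacent carbonyl groups would be uncomfortable, so that the step should cost a great deal of energy overall. It reasoned that two sigma bonds are given up for one, and that the new pi bond of the imine would repay this only in part. The amide bonding at N9-C5 was expected to be an extra cost before N4-C5 could take over that role. The forecaster pictured a four-centre shift of nitrogen between two carbons, and it expected no helpful orbital pathway for such a shift. The lone pairs on N4 and N9 were expected to soften this only somewhat. From all that the forecaster concluded that the barrier should be very high. From the expected cost of the reaction the forecaster inferred that the saddle point should look like the products, with both breaking bonds stretched. It expected N9-C5 to be the more stretched of the two, since the forecaster thought that the amide bond would have to give up its special bonding while N4 attacks C5.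

We turn to the optimised saddle point, bond by bond. We take N9-C5 as our opening bond, and the geometry has N9-C5 at 1.37 Å at the reactant end of the path and N9-C5 at 2.13 Å at the transition state. For this distance, the forecast of 2.15 Å for N9-C5 came out 0.02 Å too long, which counts as a hit. The other breaking bond starts as C2-N4 at 1.44 Å at the reactant end of the path and stands as C2-N4 at 1.86 Å at the transition state. The forecast of 2.02 Å for C2-N4 came out 0.16 Å too long. The closing bond is found as N4-C5 at 1.66 Å, on its way to N4-C5 at 1.38 Å at the product end of the path.

How far along is the bonding? A word on definitions: the charges are IAO charges and the bond orders are of Wiberg's kind, in the IAO basis, at B3LYP-D3(BJ)/def2-SVP. In these terms N9-C5 has made 79% of its change in bond order at the transition state, while N4-C5 has made 59% of its change in bond order and C2-N4 has made 52% of its change in bond order. Over the set, on average the three forming and breaking bonds stand at 63% of their change in bond order. On where the saddle point lies along the path, the blind forecast that the transition state would be late holds: the saddle point is late.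

That leaves the height. For the convention, the level is ωB97M-V/def2-TZVP//B3LYP-D3(BJ)/def2-SVP in the gas phase and the energies are given in electronic energy, unless something else is named; a barrier is counted from the minimum at the reactant end of the path. The two ends of the path are separated by a reaction energy of 29.2 kcal/mol in electronic energy between the minima at the two ends of the path at ωB97M-V/def2-TZVP//B3LYP-D3(BJ)/def2-SVP in the gas phase. The other functional on the same geometries yields a 78.4 kcal/mol barrier in electronic energy above the minimum at the reactant end of the path at M06-2X/def2-TZVP//B3LYP-D3(BJ)/def2-SVP in the gas phase. At our reference method the calculation gives a 76.0 kcal/mol barrier in electronic energy above the minimum at the reactant end of the path at ωB97M-V/def2-TZVP//B3LYP-D3(BJ)/def2-SVP in the gas phase. Against that number, the blind forecast of 66.0 kcal/mol for the barrier in electronic energy above the minimum at the reactant end of the path at ωB97M-V/def2-TZVP//B3LYP-D3(BJ)/def2-SVP in the gas phase came out 10.0 kcal/mol too low.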